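`O=c1o[c:6](-c2ccccc2)[cH:5][cH:4][cH:8]1.Cl[C:1]#[CH:7]>>O=C1O[C@@:6]2(c3ccccc3)[CH:5]=[CH:4][C@@H:8]1[CH:7]=[C:1]2Cl`

`O=c1o[c:6](-c2ccccc2)[cH:5][cH:4][cH:8]1.CS[C:1]#[CH:7]>>CS[C:1]1=[CH:7][C@H:8]2C(=O)O[C@:6]1(c1ccccc1)[CH:5]=[CH:4]2`

Read from left to right, both reactions drawn here are of one class: each is a Diels-Alder reaction of a 2-pyrone with an alkyne.

The pyrone is the same in the chloro member and the methylthio member: a six-membered ring of five carbons and one oxygen, with a carbonyl group on the carbon next to the ring oxygen. A phenyl group stands on C6, the ring carbon on the other side of that oxygen. From C6 the ring runs through C5 and C4 to C8, which is bonded to the carbonyl carbon. The second molecule in each reaction is a terminal alkyne, with hydrogen on C7.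

In both reactions, C8-C7 and C6-C1 form, and no bond breaks as drawn. C5-C6 and C8-C4 drop to single bonds, C4-C5 rises to a double bond, and C7-C1, triple in the alkyne, is a double bond in the product.

The one group that changes sits on C1, an alkyne carbon that gains a bond: a chlorine atom in the chloro member, and a methylthio group, bonded through its sulfur, in the methylthio member.

Each product is a bridged bicyclic lactone with C6 and C8 as bridgeheads. Three bridges of two atoms each link them: the ring oxygen with the carbonyl carbon, C5 with C4, and C1 with C7. The changed group stands on C1, an alkene carbon bonded to the bridgehead that carries the phenyl group.

The zero of both barriers is the separated molecules; the numbers compared are barriers at B3LYP-D3(BJ)/def2-SVP in the gas phase; each structure is optimised at B3LYP-D3(BJ)/def2-SVP, and the harmonic frequencies are computed on it at the same level; gaps of 1.0 kcal/mol or less are left uncalled; the free energies are for 298.15 K, each molecule taken as an ideal gas at 1 atm; the free energy, unlike the electronic energy, counts that two separate molecules give up free motion to reach one saddle point.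

For the chloro member the barrier in electronic energy is 18.6 kcal/mol, for the methylthio member it is 15.8 kcal/mol; between the two lies a gap of 2.8 kcal/mol, the methylthio member being the lower.

The barriers in free energy are 31.5 kcal/mol for the chloro member and 30.1 kcal/mol for the methylthio member: the two lie 1.4 kcal/mol apart, and the methylthio member has the lower barrier.

Between electronic energy and free energy the two barriers move by +12.9 kcal/mol (the chloro member) and +14.3 kcal/mol (the methylthio member); the gap, the methylthio member's barrier less the chloro member's, goes from -2.8 kcal/mol to -1.4 kcal/mol: a move of 1.4 kcal/mol.

Over 533 counted pairs, made of 315 reactions of this class, the same change of the kind of energy moves a barrier by 13.3 kcal/mol in the median and a pair's gap by 0.6 kcal/mol, sizes without sign; eight of ten gaps move by 1.9 kcal/mol or less; counted over the 344 pairs whose gap is called in electronic energy: the same order in free energy in 265, the other order in 4, too close to call in 75; this pair is one of those counted.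

For a further pair of this class, the gap in free energy is estimated as the gap in electronic energy, plus or minus 1.9 kcal/mol in eight cases of ten; the barriers themselves move at least twice as far: 13.3 kcal/mol in the median against 0.6 kcal/mol; what is counted is what the change of the kind of energy does to a pair's gap, not the error of the harmonic treatment.

For this pair the gap's move is 1.4 kcal/mol: within the 1.9 kcal/mol that covers eight cases of ten; the pair's order holds: the methylthio member has the lower barrier in electronic energy and in free energy.

How often such an estimate holds was counted on some computed cases of the class; for further cases it may hold less often.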